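`[C:5]1([CH2:10][N:7]([CH2:2][CH2:8][N:9]1[CH2:4][C@H](COc1ccc2c(c1)nc(s2)C)O)[CH2:6]C(=O)Nc1c(C)cccc1C)([CH3:3])[CH3:1]`

A pair of methyl groups, C1 and C3, sits on ring carbon C5, a side chain enters at N9 through C4, and an amide arm enters at N7 through C6. The chain through C4 carries a hydroxyl group and runs through an ether oxygen to a methylbenzothiazole, while the arm through C6 ends in a dimethylphenyl ring. All of these hang on the molecule `[C:5]1([CH2:10][N:7]([CH2:2][CH2:8][N:9]1[CH2:4][C@H](COc1ccc2c(c1)nc(s2)C)O)[CH2:6]C(=O)Nc1c(C)cccc1C)([CH3:3])[CH3:1]`. The moving part is the ring C8-C2-N7-C10-C5-N9, which holds both nitrogens. The step is a piperazine ring passing out of its chair. The chair is the one in which C6 on N7 is equatorial, C3 on C5 is equatorial, C1 on C5 is axial and C4 on N9 is equatorial. Both energies and geometries were produced by a neural network potential, OrbMol v2.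

The forecast was made from the drawing and the motion alone, with no figure in hand. The forecaster began from a cyclohexane-like change of chair into twist-boat, softened a little by the ring nitrogens, which carry fewer axial hydrogens and turn more easily about their torsions. It then judged the starting chair already somewhat strained, the side chain through C4 being gauche to methyl C3 and pressed by axial methyl C1, with C1 also meeting an axial hydrogen on C8 and the lone pair on N7 in a mild way. Twisting the ring, it reasoned, opened the torsion about the N9-C5 bond and eased the contact between C3 and C4, leaving the twist-boat a little cheaper than usual. The barrier it kept near the normal value, for the torsions about fully substituted C5 had to flatten on the way up, pressing the methyl groups against C4 and spending part of that relief on eclipsing. The side chains it took as passive passengers, the hydroxyl contact with N9 and the amide hydrogen contact with N7 largely surviving, as both nitrogens kept their lone pairs, at a small added cost.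

Against that reasoning stand the computed figures. The ring begins as a chair and ends as a twist-boat. Barriers start from the starting minimum, as gas-phase electronic energy. The path climbs over a barrier of 11.8 kcal/mol. The path was followed from one starting conformer. On the barrier the forecaster said 10.5 kcal/mol, which is 1.3 kcal/mol too low. The end lies 6.3 kcal/mol above the start, leaving a return barrier of 5.5 kcal/mol. The guess for the end minus the start, 5.5 kcal/mol, lay 0.8 kcal/mol too low.

The nitrogens supply the next readings, N9 first and N7 after it. At the top the sum of the three bond angles at N9 comes to 346°; it is about 340° in the chair and about 345° in the twist-boat. The total of the bond angles around N7 moves from about 340° through 344° at the top to about 345°. The ring as a whole gives a third reading. In the chair the total pucker of the ring is 0.58 Å, at the top 0.56 Å, in the twist-boat 0.73 Å. The potential stands in for ωB97M-V with def2-TZVPD. A chair with an axial group need not be the lower of the ring's two chairs. The step ends short of the inverted chair, which was not calculated.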